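Here is the step as drawn: `Fc1ccccc1[C:8]#[N+:4][S-:1].FC(F)[C:5]#[CH:2]>>Fc1ccccc1-[c:8]1[n:4][s:1][c:5](C(F)F)[cH:2]1`. I read the reacting atoms one at a time. C8 carries a benzene ring, and that ring has a fluorine on the position next to the point of attachment. C8 is bonded to N4, and N4 is bonded to S1, which ends the chain. N4 bears the formal positive charge and S1 the formal negative charge. On the other partner, C5 carries the difluoromethyl group and C2 carries a hydrogen. C2 and C5 are joined by a triple bond. Two bonds form, C8-C2 and S1-C5. The product holds a five-membered ring of sulfur, nitrogen and three carbons.

As drawn, from left to right, this step is a 1,3-dipolar cycloaddition of a nitrile sulfide to an alkyne.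

Now my questions. How high is the barrier of this step? Which kind of energy do I quote it in? From which zero do I count it? I take them one by one.

I need a convention before any number: energies are given in electronic energy at ωB97M-V/def2-TZVP//B3LYP-D3(BJ)/def2-SVP in the gas phase, unless something else is named, and a barrier is counted from the separated molecules. The calculation gives a barrier in electronic energy above the separated molecules at ωB97M-V/def2-TZVP//B3LYP-D3(BJ)/def2-SVP in the gas phase that comes to 8.3 kcal/mol. I commit to this as my reference and walk on through the kinds of energy.

The next kind brings me to a barrier in electronic energy with zero-point energy above the separated molecules at ωB97M-V/def2-TZVP//B3LYP-D3(BJ)/def2-SVP in the gas phase that comes to 8.7 kcal/mol. For the kind after that I write down a barrier in enthalpy above the separated molecules at ωB97M-V/def2-TZVP//B3LYP-D3(BJ)/def2-SVP in the gas phase that comes to 8.5 kcal/mol.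

The free energy of activation is the difference in free energy between the transition state and the starting minimum, at a chosen temperature and standard state. With harmonic modes, I arrive at a barrier in free energy (harmonic, 1 atm) above the separated molecules at ωB97M-V/def2-TZVP//B3LYP-D3(BJ)/def2-SVP in the gas phase that comes to 20.6 kcal/mol. The low modes are the next choice. Treated after Grimme, they leave me with a barrier in free energy (low modes after Grimme, 1 atm) above the separated molecules at ωB97M-V/def2-TZVP//B3LYP-D3(BJ)/def2-SVP in the gas phase that comes to 21.9 kcal/mol. The standard state is my last choice. The harmonic treatment then has a barrier in free energy (harmonic, 1 M) above the separated molecules at ωB97M-V/def2-TZVP//B3LYP-D3(BJ)/def2-SVP in the gas phase that comes to 18.7 kcal/mol. The low-mode treatment has a barrier in free energy (low modes after Grimme, 1 M) above the separated molecules at ωB97M-V/def2-TZVP//B3LYP-D3(BJ)/def2-SVP in the gas phase that comes to 20.0 kcal/mol.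

Now the starting point. Every barrier so far has the separated molecules as its zero. The two partners can also sit together, and that minimum is a zero of its own. From this zero, I read a barrier in electronic energy above the complex of the two partners at ωB97M-V/def2-TZVP//B3LYP-D3(BJ)/def2-SVP in the gas phase that comes to 15.1 kcal/mol. I note a barrier in enthalpy above the complex of the two partners at ωB97M-V/def2-TZVP//B3LYP-D3(BJ)/def2-SVP in the gas phase that comes to 14.0 kcal/mol beside it. For free energy, I take a barrier in free energy (harmonic, 1 M) above the complex of the two partners at ωB97M-V/def2-TZVP//B3LYP-D3(BJ)/def2-SVP in the gas phase that comes to 16.8 kcal/mol.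

Where does the step lead? It ends at the ring product, `Fc1ccccc1-c1cc(C(F)F)sn1`. The step has a -81.3 kcal/mol reaction energy in electronic energy between the minima at the two ends of the path at ωB97M-V/def2-TZVP//B3LYP-D3(BJ)/def2-SVP in the gas phase. The path shows a -71.6 kcal/mol reaction energy in electronic energy between the minima at the two ends of the path at B3LYP-D3(BJ)/def2-SVP in the gas phase.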